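Read the two structures as drawn. The three-atom partner `[CH:8]#[N+:3][NH-:5]` carries a hydrogen on C8, a formal positive charge on N3 and a formal negative charge on N5, which also bears a hydrogen. The other partner, `CC(=O)C1=CC(=O)[CH:7]=[CH:9]C1=O`, is a six-membered ring with two ring carbonyl groups. C7 and C9 are joined by a double bond, each bears one hydrogen, and each stands next to one of the ring carbonyl carbons. The acetyl group sits on the other ring double bond.

Which bonds must change? C8-C7 forms and N5-C9 forms, and the reacting atoms make a ring of five atoms at the transition state. C7-C9 drops to a single bond, and C8-N3 drops from a triple to a double bond. The product is `CC(=O)C1=CC(=O)[C@@H:7]2[CH:8]=[N:3][NH:5][C@@H:9]2C1=O`.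

How high would one set the barrier from the structures alone? The forecaster reasoned that the three-atom partner is strongly nucleophilic. It reasoned that the double bond between two carbonyl groups is very electron-poor, so that the approach should be easy. Bending the linear partner and pyramidalizing the two alkene carbons should cost only a little, in the forecaster's view.

What of the reaction energy? The forecaster argued that two pi bonds are traded for two strong sigma bonds. It thought that only some conjugation of the ring would be given up, and it expected an energy release like that of simple alkenes.

An energy needs a convention: barriers are counted from the separated molecules; unless something else is named they are given in electronic energy, in the gas phase, at ωB97M-V/def2-TZVP//B3LYP-D3(BJ)/def2-SVP. For this saddle point the calculation finds a barrier in electronic energy above the separated molecules at ωB97M-V/def2-TZVP//B3LYP-D3(BJ)/def2-SVP in the gas phase that comes to 0.1 kcal/mol. On the height of the climb, the blind forecast of 6.0 kcal/mol for the barrier in electronic energy above the separated molecules at ωB97M-V/def2-TZVP//B3LYP-D3(BJ)/def2-SVP in the gas phase came out 5.9 kcal/mol too high. The product side lies at a reaction energy in electronic energy between the separate, relaxed molecules of the two sides at ωB97M-V/def2-TZVP//B3LYP-D3(BJ)/def2-SVP in the gas phase that comes to -64.3 kcal/mol. The blind forecast of -44.0 kcal/mol for the reaction energy in electronic energy between the separate, relaxed molecules of the two sides at ωB97M-V/def2-TZVP//B3LYP-D3(BJ)/def2-SVP in the gas phase came out 20.3 kcal/mol too high.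

What does the kind of energy do to this number? With zero-point energy included one has a barrier in electronic energy with zero-point energy above the separated molecules at ωB97M-V/def2-TZVP//B3LYP-D3(BJ)/def2-SVP in the gas phase that comes to 1.3 kcal/mol. In enthalpy the same saddle point shows a barrier in enthalpy above the separated molecules at ωB97M-V/def2-TZVP//B3LYP-D3(BJ)/def2-SVP in the gas phase that comes to 0.7 kcal/mol. The free energy of activation is the difference in free energy between the transition state and the chosen starting point, thermal and entropic terms included. Here it appears as a barrier in free energy (harmonic, 1 atm) above the separated molecules at ωB97M-V/def2-TZVP//B3LYP-D3(BJ)/def2-SVP in the gas phase that comes to 13.0 kcal/mol. Treating the low modes after Grimme leads to a barrier in free energy (low modes after Grimme, 1 atm) above the separated molecules at ωB97M-V/def2-TZVP//B3LYP-D3(BJ)/def2-SVP in the gas phase that comes to 13.5 kcal/mol. Changing the standard state as well leaves a barrier in free energy (low modes after Grimme, 1 M) above the separated molecules at ωB97M-V/def2-TZVP//B3LYP-D3(BJ)/def2-SVP in the gas phase that comes to 11.6 kcal/mol.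

From where is the count taken? The two partners form a complex on the way, and from it the optimised structures yield a barrier in electronic energy above the complex of the two partners at ωB97M-V/def2-TZVP//B3LYP-D3(BJ)/def2-SVP in the gas phase that comes to 8.1 kcal/mol. In free energy that zero goes with a barrier in free energy (harmonic, 1 atm) above the complex of the two partners at ωB97M-V/def2-TZVP//B3LYP-D3(BJ)/def2-SVP in the gas phase that comes to 10.5 kcal/mol.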